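Two groups sit on the five-membered ring of `Cc1nnn(-c2ccc(-c3ccc(F)cc3)cc2)n1`: a methyl group on the one ring carbon, and on a ring nitrogen a phenyl ring that carries, para to that nitrogen, a second phenyl ring with a fluorine atom at its own para position. With labels on the reacting atoms, the reaction as drawn is `C[c:2]1[n:8][n:6][n:3](-c2ccc(-c3ccc(F)cc3)cc2)[n:5]1>>C[C:2]#[N+:5][N-:3]c1ccc(-c2ccc(F)cc2)cc1.[N:8]#[N:6]`. As drawn, from left to right, this step is a loss of dinitrogen from a 2,5-disubstituted tetrazole to a nitrile imine.

The ring holds one carbon and four nitrogens, in the sequence C2, N8, N6, N3, N5, and N5 is bonded back to C2. The labels belong to the drawing and differ from the ring positions in the name of the class: C2 bears the methyl group and N3 bears the aryl group. C2 has N8 and N5 as ring neighbours, and N3 has N6 and N5. N5, N6 and N8 carry no substituent. N6 and N8 stand side by side between C2 and N3, and N5 links C2 and N3 on the other side of the ring. Each substituted ring atom thus has one neighbour in the departing pair and one neighbour in N5. Two ring bonds break, C2-N8 and N3-N6, and the ring opens into two molecules. As drawn, the products carry a triple bond at N6-N8, in `N#N`, and a triple bond at C2-N5, in `C[C:2]#[N+:5][N-:3]c1ccc(-c2ccc(F)cc2)cc1`, the open chain in which N5 bears a formal positive charge and N3 bears a formal negative charge beside its aryl group.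

Gas phase, electronic energies, barriers from the reactant at its lowest located minimum; the geometries come from B3LYP-D3(BJ)/def2-SVP. -3.3 kcal/mol: by so much this step's barrier moves from B3LYP-D3(BJ)/def2-SVP, 39.0 kcal/mol, to B3LYP-D3(BJ)/def2-TZVP, 35.7 kcal/mol. The 171 steps of its class computed alike show -3.5 kcal/mol in the median for that change, eight of ten between -3.8 kcal/mol and -3.1 kcal/mol: this step lies inside that span. A next step of this class computed alike: its barrier at B3LYP-D3(BJ)/def2-SVP plus the class's median, give or take 0.4 kcal/mol, is what to expect at B3LYP-D3(BJ)/def2-TZVP: it held in eight of ten or more of these steps. On this step itself 39.0 kcal/mol with the median added gives 35.5 kcal/mol, 0.2 kcal/mol from the 35.7 kcal/mol at B3LYP-D3(BJ)/def2-TZVP: within that allowance; taken as it is, the barrier at B3LYP-D3(BJ)/def2-SVP misses that at B3LYP-D3(BJ)/def2-TZVP by 3.3 kcal/mol; this step is itself among the 171 steps counted.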